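`F[C:1](=[CH2:2])[CH:9]=[O:6].C1[CH:4]=[CH:5]1>>F[C:1]1=[CH:9][O:6][C@H:5]2C[C@H:4]2[CH2:2]1`

`CC[C:1](=[CH2:2])[CH:9]=[O:6].C1[CH:4]=[CH:5]1>>CC[C:1]1=[CH:9][O:6][C@H:5]2C[C@H:4]2[CH2:2]1`

Taken from left to right as drawn, each of the two reactions is a hetero-Diels-Alder reaction of a heterodiene with an alkene.

Same in both reactions: the left-hand side pairs cyclopropene, `[CH:5]1=[CH:4]C1`, whose ring double bond is C4-C5, with a chain of four atoms, C2, C1, C9 and O6, drawn with two double bonds, C1-C2 and C9-O6, joined through the single bond C1-C9. The right-hand side is one molecule: a six-membered ring of C1, C9, O6, C5, C4 and C2, fused to the three-membered ring at C4-C5. Two bonds are new: C2-C4 and O6-C5. C1-C2, C9-O6 and C4-C5 each drop to a single bond, and C1-C9 rises to a double bond. One group changes: the fluoro member has fluorine on C1, the ethyl member an ethyl group on C1. On both sides that group sits on C1, an atom whose bonds change, next to C2, which carries the new bond to C4.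

Either member's reaction energy is a difference between the separate, relaxed molecules of the two sides: right-hand side less left-hand side; neither the kind of energy nor the medium changes: each number is an electronic reaction energy in the gas phase; two reaction energies within 1.0 kcal/mol of each other are too close to call; otherwise the more negative one is named as the lower; structures are not part of the comparison: reactants and products are those optimised at B3LYP-D3(BJ)/def2-SVP for both levels.

The fluoro member's reaction energy at M06-2X/def2-TZVP amounts to -54.8 kcal/mol, the ethyl member's to -53.0 kcal/mol; the fluoro member's reaction energy is the lower of the two, by 1.8 kcal/mol.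

Taken at ωB97M-V/def2-TZVP, the reaction energy is -54.4 kcal/mol in the fluoro member's case and -53.3 kcal/mol in the ethyl member's; the difference comes to 1.1 kcal/mol, and the lower value belongs to the fluoro member.

On paper, the ethyl member's reaction forwards and the fluoro member's backwards add up to an exchange, whose energy is the ethyl member's reaction energy less the fluoro member's.

The fluoro member's reaction energy shifts by +0.4 kcal/mol between M06-2X/def2-TZVP and ωB97M-V/def2-TZVP; the ethyl member's shifts by -0.3 kcal/mol; the difference between the two changes by 0.7 kcal/mol, from +1.8 kcal/mol to +1.1 kcal/mol.

Within the class (112 counted pairs from 141 reactions), this change of level shifts a reaction energy by 0.5 kcal/mol and the difference within a pair by 0.3 kcal/mol, median sizes; in eight pairs out of ten the difference changes by at most 0.5 kcal/mol; a lower member can be named at M06-2X/def2-TZVP in 85 pairs: at ωB97M-V/def2-TZVP the same member is lower in 80, the other in none, and the call is too close in 5; the pairs counted for the class include this pair.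

For one more pair from the class, take the difference as it stands at M06-2X/def2-TZVP and use that value at ωB97M-V/def2-TZVP: eight pairs out of ten stay within 0.5 kcal/mol; in 80 of the 85 ranked pairs the lower member stays the same; a difference changes by 0.3 kcal/mol in the median, a reaction energy on its own shifts by 0.5 kcal/mol: more, though not twice as much; what is measured is the change of level, not the error of either level.

This pair's own difference changes by 0.7 kcal/mol between the two settings, outside the rule's 0.5 kcal/mol; and the fluoro member keeps the lower reaction energy from M06-2X/def2-TZVP to ωB97M-V/def2-TZVP.

How often such an estimate holds was counted on some computed cases of the class; for further cases it may hold less often.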